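Put yourself in the forecaster's seat. What could it see? It had the structures, the bond that changes, the level and the medium, and it had no number of the calculation. These are the structures:

`COc1cc([c:9](N/N=C2/CC[C@@H](C)n3c(=O)c(cnc23)C(O)=O)[cH:5][c:2]1Cl)OC.[CH3:1]>>c1(c(n2c(/C(CC[C@H]2C)=N\N[C:9]2[C@H:5]([CH3:1])[C:2](Cl)=C(OC)C=C2OC)nc1)=O)C(=O)O`

What happens here is an attack of a small carbon radical on a ring carbon of a six-membered aromatic ring.

Read the labels with me. C1 is the methyl carbon. C5 is a ring carbon with a hydrogen on it, and it sits between C9 and C2. C2 carries the chlorine, and C9 carries a nitrogen. In the product C5 carries both the hydrogen and the methyl group, and C5-C1 is the one new bond drawn.

How high would you put the barrier from that alone? The forecaster reasoned that the ring should give up its aromatic character and that a strong new bond should offset this loss. It thought the nitrogen on C9 should stabilise the developing spin and that the chlorine on C2 should offer slight help. The forecaster assumed that polar effects should be small for the methyl radical. The forecaster judged that these neighbouring groups should lower the electronic barrier of a plain benzene ring. It argued that joining two separate species should cost translational and rotational entropy, and that this cost should add to the electronic barrier. The forecaster concluded with a free energy barrier built from those two parts.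

What about the new bond? The forecaster judged the step to be clearly exothermic in electronic energy. It reasoned that the transition state should be early and that C5-C1 should be long there.

Now to the calculation: barriers count from the separated molecules, in gas-phase free energy (298 K and 1 atm, low modes treated after Grimme). OrbMol v2 (a neural network potential) provided both energies and geometries.

How high is the climb? The calculation yields a barrier that comes to 16.4 kcal/mol. The blind forecast of 16.5 kcal/mol for the barrier turned out 0.1 kcal/mol too high. Between the two sides of the step lies a reaction energy that comes to -7.7 kcal/mol between the isolated, relaxed molecules of the two sides. One starting conformer lies behind the barrier.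

Now look at the two ring bonds at C5. You begin with C9-C5 of length 1.38 Å at the reactant end and C5-C2 measuring 1.38 Å at the start of the path. Next come C9-C5 measuring 1.41 Å at the saddle and C5-C2 measuring 1.40 Å in the transition state. Then you find C9-C5 measuring 1.49 Å at the end of the path and C5-C2 measuring 1.50 Å at the product end.

And the new bond? Take C5-C1 measuring 1.55 Å in the path's last minimum beside C5-C1 of length 2.23 Å at the saddle point. The guess of 2.31 Å for C5-C1 proved 0.08 Å too long. The potential imitates ωB97M-V/def2-TZVPD. To agree with DFT on like steps, the energy of the separated reactants was raised by four tenths of a kcal/mol.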